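Before any energy is trusted, what does the drawing itself show? `C1CC1[C:3]([CH:5]=[C:10]=[O:6])=[O:1].C[C:9]#[C:7]C>>C[c:9]1[o:1][c:3](C2CC2)[cH:5][c:10](=[O:6])[c:7]1C`

A cyclopropyl ring sits on C3, the carbon that carries O1. C5 bears one hydrogen and links C3 to the ketene carbon C10, which carries O6. On the other partner, each alkyne carbon, C7 and C9, bears a methyl group. Two bonds form, O1-C9 and C10-C7. The product `Cc1oc(C2CC2)cc(=O)c1C` has a six-membered ring.

The step drawn here, read from left to right, is a [4+2] cycloaddition of an alpha-oxoketene with an alkyne to a 4H-pyran-4-one.

What could be said of the climb with structures alone? From these structures one would expect C10 to be very electrophilic and O1 to be a good nucleophilic end. The forecaster judged the alkyne to be unactivated. It reasoned that the methyl groups should hinder both reacting carbons. The forecaster concluded that so reactive a ketene should still pass a barrier that heating could overcome. The forecaster reasoned that a triple bond and a ketene cumulene traded for two new single bonds and a conjugated ring should make the step strongly downhill.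

Those are claims, and each needs a figure. What has to be known first is what the word barrier refers to. Barriers are counted from the complex of the two partners; unless something else is named they are given in electronic energy, in the gas phase, at ωB97M-V/def2-TZVP//B3LYP-D3(BJ)/def2-SVP.

The calculation finds a barrier of 25.7 kcal/mol in electronic energy above the complex of the two partners at ωB97M-V/def2-TZVP//B3LYP-D3(BJ)/def2-SVP in the gas phase. The blind forecast of 27.0 kcal/mol for the barrier in electronic energy above the complex of the two partners at ωB97M-V/def2-TZVP//B3LYP-D3(BJ)/def2-SVP in the gas phase was 1.3 kcal/mol too high, which counts as a hit.

Is the bare electronic figure the whole answer? A sceptic asks what each further term does to it. Counting zero-point vibration leaves a barrier of 26.3 kcal/mol in electronic energy with zero-point energy above the complex of the two partners at ωB97M-V/def2-TZVP//B3LYP-D3(BJ)/def2-SVP in the gas phase. Going from electronic energy to electronic energy with zero-point energy at B3LYP-D3(BJ)/def2-SVP in the gas phase moves the barrier, counted from the complex of the two partners, by 0.6 kcal/mol, which counts as about the same.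

The enthalpy of activation is the difference in enthalpy between the saddle point and its starting minimum, the heat that has to go in at constant pressure. For this step that quantity stands as a barrier of 25.0 kcal/mol in enthalpy above the complex of the two partners at ωB97M-V/def2-TZVP//B3LYP-D3(BJ)/def2-SVP in the gas phase.

Free energy comes next, and the harmonic count asks for a barrier of 29.8 kcal/mol in free energy (harmonic, 1 atm) above the complex of the two partners at ωB97M-V/def2-TZVP//B3LYP-D3(BJ)/def2-SVP in the gas phase. Going from electronic energy to free energy (harmonic, 1 atm) at B3LYP-D3(BJ)/def2-SVP in the gas phase raises the barrier, counted from the complex of the two partners, by 4.1 kcal/mol.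

Does the handling of the low modes matter? The treatment after Grimme leaves a barrier of 28.3 kcal/mol in free energy (low modes after Grimme, 1 atm) above the complex of the two partners at ωB97M-V/def2-TZVP//B3LYP-D3(BJ)/def2-SVP in the gas phase. Going from electronic energy to free energy (low modes after Grimme, 1 atm) at B3LYP-D3(BJ)/def2-SVP in the gas phase raises the barrier, counted from the complex of the two partners, by 2.6 kcal/mol.

And the standard state, does that choice matter too? The two free energies then stand as a barrier of 29.8 kcal/mol in free energy (harmonic, 1 M) above the complex of the two partners at ωB97M-V/def2-TZVP//B3LYP-D3(BJ)/def2-SVP in the gas phase and a barrier of 28.3 kcal/mol in free energy (low modes after Grimme, 1 M) above the complex of the two partners at ωB97M-V/def2-TZVP//B3LYP-D3(BJ)/def2-SVP in the gas phase.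

Where does the step lead, once the ring has closed? The geometry level reports a reaction energy in electronic energy between the minima at the two ends of the path at B3LYP-D3(BJ)/def2-SVP in the gas phase that comes to -54.0 kcal/mol. The final figure is a reaction energy in electronic energy between the minima at the two ends of the path at ωB97M-V/def2-TZVP//B3LYP-D3(BJ)/def2-SVP in the gas phase that comes to -50.1 kcal/mol. The blind forecast of -60.0 kcal/mol for the reaction energy in electronic energy between the minima at the two ends of the path at ωB97M-V/def2-TZVP//B3LYP-D3(BJ)/def2-SVP in the gas phase was 9.9 kcal/mol too low.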